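`C[C:4](C)(CNC(=O)CN1CCCC1=O)[N:7]1[CH2:3][CH2:2][CH2:1][CH2:5][CH2:6]1`

The ring nitrogen N7 carries C4, a carbon that holds two methyl groups and a methylene arm, and that arm runs through an amide to a five-membered lactam ring. The molecule is `C[C:4](C)(CNC(=O)CN1CCCC1=O)[N:7]1[CH2:3][CH2:2][CH2:1][CH2:5][CH2:6]1`. The moving part is the saturated six-membered ring itself, C6-C5-C1-C2-C3-N7, in which C1, C2, C3, C5 and C6 are all methylene groups and N7 is the one ring atom other than carbon. The lactam sits at the far end of the arm, apart from these atoms. No bond forms or breaks: this is a piperidine ring leaving its chair. In the chair, C4 on N7 is equatorial, and from the chair the ring goes over to a twist-boat. The neural network potential OrbMol v2 provided both geometries and energies.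

The forecaster took the carbocyclic chair going to the twist-boat as the reference. Replacing one ring carbon with N7 was judged to reduce that cost somewhat, as torsions about the carbon-nitrogen bonds are softer and N7 carries a lone pair instead of two hydrogens, removing some eclipsing. The main substituent effect was placed at C4: even in an equatorial seat, its methyls and arm were thought to crowd C3 and C6, straining the starting chair and flattening N7 a little. The twist-boat was taken to ease those contacts by opening the angles at N7 and letting C4 sit in an isoclinal position, and both barrier and end energy were accordingly pitched a little below the plain ring values. The amide hydrogen was seen reaching the N7 lone pair through a five-membered contact, a weak attraction that favoured the start but largely survived in the twist-boat, offsetting only a little of the gain. The distant lactam was treated as a spectator.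

Values are gas-phase electronic energy, counted from the starting form. The path runs through a climb of 10.9 kcal/mol to the saddle point. The path was followed from a single initial conformer. The forecast of 9.5 kcal/mol for the barrier came out 1.4 kcal/mol too low. The end lies 5.7 kcal/mol above the start, which leaves a return barrier of 5.2 kcal/mol. For end minus start the guess was 4.6 kcal/mol, 1.1 kcal/mol too low. The potential was fitted to ωB97M-V with def2-TZVPD. Two geometric readings follow the path, one for the ring as a whole and one for the nitrogen. The ring's puckering amplitude reads 0.61 Å at the top of the barrier, against 0.58 Å in the chair and 0.81 Å in the twist-boat. The sum of the three bond angles at N7 goes from about 345° in the chair to 341° at the top of the barrier and to about 345° in the twist-boat. The step stops short of the other chair, which was left out.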